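What can be read off the drawings before any number is asked for? In `O=[C:8](O)[NH2:1]` the carbon C8 carries a carbonyl oxygen, a hydroxyl group and the amino nitrogen N1. In `C[C:7](N)=[CH2:5]` the carbon C7 carries a methyl group and an amino group of its own, and it is doubly bonded to the methylene carbon C5. The product `C[C:7](N)([CH2:5][C:8](=O)O)[NH2:1]` has the carboxyl carbon on C5 and both nitrogens on C7. Three bonds are redrawn: C5-C8 forms, C7-N1 forms, C8-N1 breaks. The double bond C7-C5 drops to a single bond. The four reacting atoms make a ring of four at the transition state.

What would one say from these drawings alone? The forecaster reasoned that the amino group on C7 pushes electron density toward C5, and it reasoned that C8 is the electrophilic site of the other partner. The attack of C5 on C8 should therefore open the reaction, and positive charge was expected to build at C7. The forecaster thought that N1 would detach from C8 and close onto C7 only afterwards, so that the path would show two recognisable stages through one saddle point. The forecaster judged the nitrogen transfer to be the hard part, so the transition state was expected to lie toward the product side. The forecaster argued that cutting the bond from C8 to N1 in a tight ring, with no catalyst, should be expensive, and its estimate of the barrier was made on those grounds.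

Each of these claims needs its own number. What has to be fixed beforehand is the meaning of the quantities: the bond orders are of Wiberg's kind, in the IAO basis and the charges are IAO charges. For the energies, the level is B3LYP-D3(BJ)/def2-SVP in the gas phase and the energies are given in electronic energy, unless something else is named; a barrier is counted from the complex of the two partners.

Where do the three bonds stand in the middle of the stretch? The thing to look at is the ring of C5, C8, N1 and C7, with one bond order for each changing bond: at 50% of the stretch of the path in which the bonds change the electronic energy at B3LYP-D3(BJ)/def2-SVP in the gas phase is 47.6 kcal/mol above the complex of the two partners, with C5-C8 at 1.61 Å (bond order 0.80), C7-N1 at 2.18 Å (0.27), C8-N1 at 1.55 Å (0.80).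

Is that point the top, or does the top lie elsewhere? The calculation finds that the transition state comes at 54% of the stretch of the path in which the bonds change. On the position: the blind forecast that the transition state would be late does not hold: judged by how far the bond changes have come, the transition state is central.

How high is the top? The calculation gives a 47.8 kcal/mol barrier in electronic energy above the complex of the two partners at B3LYP-D3(BJ)/def2-SVP in the gas phase. A second level on the same geometry gives a 46.2 kcal/mol barrier in electronic energy above the complex of the two partners at ωB97M-V/def2-TZVP//B3LYP-D3(BJ)/def2-SVP in the gas phase. On the height: the blind forecast of 42.0 kcal/mol for the barrier in electronic energy above the complex of the two partners at B3LYP-D3(BJ)/def2-SVP in the gas phase came out 5.8 kcal/mol too low.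

Which of the two new bonds moves ahead of the other? A sceptic wants a mark on the path for each. According to the calculation, C5-C8 reaches half of its change at 26% of the stretch of the path in which the bonds change, and C7-N1 reaches half of its change at 61% of that stretch. On the sequence: the blind forecast that C5-C8 would change before C7-N1 along the path holds: along the path C5-C8 changes before C7-N1.

Does that spacing split the path into separate parts? On the shape of the path: the forecast that the path would run in two stages does not hold: along the path the bonds change in one stage.

What remains to be checked is the product end, where the question is how much of the old link between C8 and N1 is left and where the energy stands: at 99% of the stretch of the path in which the bonds change the electronic energy at B3LYP-D3(BJ)/def2-SVP in the gas phase is 16.0 kcal/mol above the complex of the two partners, with C5-C8 at 1.53 Å (bond order 0.95), C7-N1 at 1.50 Å (0.93), C8-N1 at 2.19 Å (0.12).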